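`CO[C:1]1=[CH:11][C@H:9]2[O:7][C:3](=O)[C@@H:5]1[C:10](Br)=[C:6]2C`

A: The bonds to look at are C5-C3 and C9-O7: both have to break in `CO[C:1]1=[CH:11][C@H:9]2[O:7][C:3](=O)[C@@H:5]1[C:10](Br)=[C:6]2C>>CO[c:1]1[cH:11][cH:9][c:6](C)[c:10](Br)[cH:5]1.O=[C:3]=[O:7]`.
B: And what forms?
A: No new bond joins two atoms that were apart in the reactant.
B: What holds C5-C3 and C9-O7 in place?
A: C3 carries a carbonyl oxygen and is bonded to C5 and to O7, and O7 is bonded to C9. C3 and O7 thus form a bridge across a six-membered carbon ring of C1, C11, C9, C6, C10 and C5.
B: What sits on that ring?
A: C1 carries a methoxy group, C10 a bromine atom and C6 a methyl group. The double bonds are drawn at C1-C11 and C10-C6.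
B: And with both bonds broken?
A: C3 and O7 leave with the carbonyl oxygen as `O=[C:3]=[O:7]`. The six-membered ring remains as `CO[c:1]1[cH:11][cH:9][c:6](C)[c:10](Br)[cH:5]1`, with methoxy, bromine and methyl on the same carbons. The step drawn here, read from left to right, is a retro-Diels-Alder loss of carbon dioxide from the bicyclic adduct of a 2-pyrone and an alkyne.
B: How do we count energies and bonds along the way?
A: To fix terms, unless something else is named, an energy here is an electronic energy at B3LYP-D3(BJ)/def2-SVP in the gas phase, and a barrier is counted from the minimum at the reactant end of the path. Likewise, by bond order is meant the Wiberg bond order in the IAO basis, by charge the IAO charge.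
B: Then take the path from the reactant end. Which lengths do C5-C3 and C9-O7 have on the climb?
A: For these two, 24% into the stretch of the path in which the bonds change, the electronic energy at B3LYP-D3(BJ)/def2-SVP in the gas phase stands at 12.2 kcal/mol above the minimum at the reactant end of the path; C5-C3 is 1.64 Å long (bond order 0.79), C9-O7 is 1.84 Å long (0.58).
B: Where does the transition state lie?
A: The transition state lies at 35% of the stretch of the path in which the bonds change. The climb to it comes out as a barrier of 13.7 kcal/mol in electronic energy above the minimum at the reactant end of the path at B3LYP-D3(BJ)/def2-SVP in the gas phase. A second calculation of the energy gives a barrier of 18.5 kcal/mol in electronic energy above the minimum at the reactant end of the path at ωB97M-V/def2-TZVP//B3LYP-D3(BJ)/def2-SVP in the gas phase.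
B: How far have the breaking bonds gone there?
A: The two breaking bonds have made 38% of their change in bond order at the transition state, on average: by that measure (under 40% early, over 60% late) it is early; where it lies on the way, in per cent of the stretch, is another measure.
B: Do C9-O7 and C5-C3 change together or one after the other?
A: Along the path C9-O7 changes before C5-C3. C9-O7 is half changed at 33% of the stretch of the path in which the bonds change, and C5-C3 is half changed at 55% of that stretch. Along the path the bonds change in one stage.
B: What lengths do C5-C3 and C9-O7 reach toward the close of the stretch?
A: In the calculation, 98% into the stretch of the path in which the bonds change, the electronic energy at B3LYP-D3(BJ)/def2-SVP in the gas phase stands at 22.0 kcal/mol below the minimum at the reactant end of the path; C5-C3 is 2.37 Å long (bond order 0.09), C9-O7 is 2.44 Å long (0.02). The point at 98% of that stretch is not the path's end: its energy stands 26.8 kcal/mol above the minimum at the product end of the path. The calculation finds a reaction energy in electronic energy between the minima at the two ends of the path at B3LYP-D3(BJ)/def2-SVP in the gas phase that comes to -48.8 kcal/mol.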